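In the step `C[N+:5](C)([CH2:6][CH3:2])[CH-:7]C#N>>[CH2:2]=[CH2:6].C[N:5](C)[CH2:7]C#N`, the formally positive nitrogen N5 carries two methyl groups, an ethyl group and C7, a carbon with the formal negative charge, one hydrogen and a cyano group. As drawn, from left to right, this step is an alpha',beta elimination of a free ammonium ylide over five centres, the ylide carbon taking the beta hydrogen, giving an alkene and a tertiary amine. The ethyl group is attached through its methylene carbon C6, which bears two hydrogens; its methyl carbon C2 bears three, H2 among them. The left side is this single ylide, and the right side is two neutral molecules. H2 passes from C2 to C7. On the product side, H2-C7 forms, giving C7 two hydrogens and no formal charge. H2-C2 breaks. C6-N5 breaks, and C2-C6 rises to a double bond, which makes these two carbons the ethene molecule, with two hydrogens on each. The other product is dimethylaminoacetonitrile, with neutral N5 as its amine nitrogen.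

The energies are electronic, in the gas phase; each reaction energy is taken between the separate, relaxed molecules of the two sides; the two levels differ in how the energy is computed, not in the structures: the geometries are those of B3LYP-D3(BJ)/def2-SVP. At B3LYP-D3(BJ)/def2-SVP this step's reaction energy is -14.6 kcal/mol; at B3LYP-D3(BJ)/def2-TZVP it is -16.7 kcal/mol; that is a shift of -2.1 kcal/mol. For this class (35 counted steps), the shift has its median at -2.2 kcal/mol; -3.3 kcal/mol to -1.0 kcal/mol holds eight of ten; this step, one of those counted, lies inside that span. As to a further step of the class, take 2.2 kcal/mol off the value at B3LYP-D3(BJ)/def2-SVP, and the result estimates that step's reaction energy at B3LYP-D3(BJ)/def2-TZVP, allowing 1.2 kcal/mol, that span's farthest reach from its median; such a margin covers the move from one level to the other and says nothing of the error left at the second; a margin of more than half the median (1.2 kcal/mol on 2.2 kcal/mol) leaves the sign of the shift settled in eight cases of ten and its size open between -3.3 kcal/mol and -1.0 kcal/mol: what carries over is which way, not how far. Applied to this step, the rule turns -14.6 kcal/mol into -16.8 kcal/mol (less 2.2 kcal/mol), against -16.7 kcal/mol at B3LYP-D3(BJ)/def2-TZVP, a gap of 0.1 kcal/mol, inside the margin; the rule aside, 2.1 kcal/mol separates the value at B3LYP-D3(BJ)/def2-SVP from the value at B3LYP-D3(BJ)/def2-TZVP.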